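What does this step do, how high is its barrier, and what does its transition state look like?

The forecaster could see the structures, the bonds that change, the level and the medium, but it could see no number of the calculation. The drawing in front of it is `O=[N+]([O-])/[CH:2]=[CH:6]/[CH2:8][B:3]1OCCO1>>O=[N+]([O-])[C@H:2]([CH:6]=[CH2:8])[B:3]1OCCO1`. As drawn, from left to right, this step is a 1,3-borotropic shift of an allylboron compound.

Let us read that drawing atom by atom. On the left, B3 is bonded to the methylene carbon C8, and C8 is bonded to C6. A double bond joins C6 to C2, and C2 carries the nitro group. Two oxygen atoms of a ring are also bonded to B3, and that ring is drawn unchanged on both sides. On the right, B3 is bonded to C2, which now holds both boron and the nitro group, and the double bond joins C6 to C8. So B3-C8 breaks and B3-C2 forms, while C6-C2 drops to a single bond and C8-C6 rises to a double bond.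

Here is how the forecaster reasoned from there. The forecaster pictured boron bridging C2 and C8 in a cyclic transition state. It reasoned that the two ring oxygens would donate lone-pair density into the empty orbital of boron. That donation should make boron a poor acceptor, and a poor acceptor should bridge only weakly. The forecaster argued that the nitro group on C2 would weaken the interaction further. The forecaster thought that the reactant would be well stabilised by the nitro group conjugated with its double bond. The product would lose that conjugation, and the step should therefore cost energy. It concluded that both effects would push the barrier up, and it guessed a figure for it. The forecaster also reasoned that the transition state would resemble the product. It guessed a length for B3-C2 and a length for B3-C8, and it judged the position late.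

Now to the calculation, beginning with the two bonds at boron. Along the path, the optimised structures have a B3-C8 distance of 1.58 Å at the reactant end of the path and a B3-C8 distance of 1.92 Å at the transition state. The forecast of 2.22 Å for B3-C8 was 0.30 Å too long. At C2, the path holds a B3-C2 distance of 1.59 Å at the product end of the path and a B3-C2 distance of 1.89 Å at the transition state. The forecast of 2.10 Å for B3-C2 was 0.21 Å too long.

Lengths alone leave the bonding open, so bond orders come next. For these, bond orders are Wiberg bond orders in the IAO basis and charges are IAO charges, at B3LYP-D3(BJ)/def2-SVP. At the transition state, the bonds to boron carry B3-C2 with a bond order of 0.44 at the transition state and B3-C8 with a bond order of 0.42. Between the allyl carbons, the same structure has C8-C6 with a bond order of 1.35 and C6-C2 with a bond order of 1.18. B3-C2 has covered 47% of the way to its product bond order, and B3-C8 has covered 57% of the way to its product bond order. On average the two forming and breaking bonds stand at 52% of their change in bond order. As to the look of this structure, the blind forecast that the transition state would be late does not hold: the saddle point is central. The path runs in one stage.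

The charges can be set side by side along the path. The migrating atom has a charge of 0.50 e on B3 at the reactant end of the path and a charge of 0.52 e on B3 at the transition state. At the carbon it leaves, the calculation places a charge of -0.40 e on C8 at the reactant end of the path and a charge of -0.31 e on C8 at the transition state. At the carbon it joins, the calculation places a charge of -0.13 e on C2 at the reactant end of the path and a charge of -0.19 e on C2 at the transition state.

Energies come at the end of our walk through the step. The level is ωB97M-V/def2-TZVP//B3LYP-D3(BJ)/def2-SVP in the gas phase and the energies are given in electronic energy, unless something else is named; a barrier is counted from the reactant at its lowest located minimum. For the step as a whole, the calculation gives a reaction energy in electronic energy between the separate, relaxed molecules of the two sides at ωB97M-V/def2-TZVP//B3LYP-D3(BJ)/def2-SVP in the gas phase that comes to 3.5 kcal/mol. The surrounding medium is one question to settle before the barrier itself: going from the gas phase to the SMD (solvation model based on density) continuum model of acetonitrile at B3LYP-D3(BJ)/def2-SVP, in electronic energy, moves the barrier, counted from the reactant at its lowest located minimum, by 0.5 kcal/mol, which counts as about the same. A second medium gives a parallel case: going from the gas phase to the SMD (solvation model based on density) continuum model of toluene at B3LYP-D3(BJ)/def2-SVP, in electronic energy, moves the barrier, counted from the reactant at its lowest located minimum, by 0.1 kcal/mol, which counts as about the same. That leaves the height of the climb itself. With the saddle point and the minima on both sides kept as optimised at B3LYP-D3(BJ)/def2-SVP, the barrier in electronic energy above the reactant at its lowest located minimum in the gas phase comes to 41.9 kcal/mol at B3LYP-D3(BJ)/def2-SVP, 38.8 kcal/mol at PBE0-D3(BJ)/def2-TZVP, 40.5 kcal/mol at ωB97X-D/def2-SVP, 42.2 kcal/mol at ωB97X-D/def2-TZVP and 41.2 kcal/mol at ωB97M-V/def2-TZVP. The blind forecast of 36.0 kcal/mol for the barrier in electronic energy above the reactant at its lowest located minimum at ωB97M-V/def2-TZVP//B3LYP-D3(BJ)/def2-SVP in the gas phase was 5.2 kcal/mol too low.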